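Begin at the reactant end of the path, before any bond has started to change. Two molecules stand there, and this is the reaction as drawn: `COc1ccc([C:6]#[N+:8][CH2-:4])cc1.FC(F)C[C:2]#[CH:3]>>COc1ccc([C:6]2=[N:8][CH2:4][C:2](CC(F)F)=[CH:3]2)cc1`. As drawn, from left to right, this step is a 1,3-dipolar cycloaddition of a nitrile ylide to an alkyne.

What is the left partner? It is the nitrile ylide, a chain of three atoms: C6, N8 and C4. N8 stands in the middle and carries the formal plus charge, while C4 carries the formal minus charge. As drawn, a triple bond joins C6 to N8, and a single bond joins N8 to C4. What sits on the ends of that chain? C4 is a methylene end with two hydrogens. C6 bears a benzene ring, and that ring has a methoxy group para to C6.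

And the right partner? It is the alkyne, with C2 and C3 as its two triply bonded carbons. C3 is the end of the chain and bears one hydrogen. C2 bears a methylene group, and that methylene group carries a difluoromethyl end, a carbon with two fluorines and one hydrogen. The fluorines therefore stand on the second carbon out from C2, and neither of them sits on an atom that gains a new bond.

Which bonds have to form? Read the labels across the arrow. C6-C3 forms, a new bond between the ring-bearing end of the ylide and the hydrogen-bearing carbon of the alkyne. C4-C2 forms too, a new bond between the methylene end and the alkyne carbon with the side chain. That makes two bonds forming, and no bond breaks as drawn. What becomes of the alkyne's own bond? C3-C2 is drawn triple on the left and double on the right.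

Now walk around the product as drawn. It holds a ring of five atoms, in the order C6, N8, C4, C2, C3, and it carries no formal charges. C6 keeps the methoxy-bearing benzene ring and has a double bond to N8. C4 is a methylene group between N8 and C2. C2 keeps its side chain, and C3 keeps its hydrogen.

At B3LYP-D3(BJ)/def2-SVP in the gas phase: electronic energies, counted from the complex of the two partners; a bond's progress is the share made of its change in Wiberg bond order between the path's two ends. 10.1 kcal/mol is the barrier, -89.0 kcal/mol the reaction energy. The saddle point has C6-C3 at 2.45 Å (bond order 0.21) and C4-C2 at 2.52 Å (bond order 0.19). On the mean the two forming bonds have come 19% of their way at the saddle point; the 69 steps of its class computed alike show a median of 17%, eight of ten between 15% and 20%: this step lies at the upper edge of that span, within a point of its end. Up to a reaction energy of -89.7 kcal/mol, their median, these steps make up the more downhill half, with saddle points at a median of 16%; the other half at 19%: in this class the bonds have come less far at the saddle points of the more downhill steps; this step is of the less downhill half. Three classes, computed alike and ordered by their median reaction energies, each with that median and, behind it, the median of how far the bonds have come at its saddle points: this step's class, 69 steps: -89.7 kcal/mol, 17%; a 1,3-dipolar cycloaddition of a nitrile oxide to a carbonyl group, 50 steps: -28.4 kcal/mol, 30%; a 1,5-electrocyclisation of a vinyldiazo compound to a 3H-pyrazole, 73 steps: -2.4 kcal/mol, 41%. In this step's class the bonds have come within 3 points of the class's median in eight of ten or more of the steps: so much to allow for on a next step of the class; less far the more downhill that next step is. At the more reliable ωB97M-V/def2-TZVP the median reaction energy for the 1,3-dipolar cycloaddition of a nitrile oxide to a carbonyl group would be about -38 kcal/mol in place of -28.4 kcal/mol. At ωB97M-V/def2-TZVP the median reaction energy for the 1,5-electrocyclisation of a vinyldiazo compound to a 3H-pyrazole would be about -9 kcal/mol in place of -2.4 kcal/mol.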